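Note to self, the groups on the reacting atoms as drawn in `C[C:6](=[O:3])[C:2](c1ccco1)=[C:7]=[O:4].C[C:5](C(F)(F)F)=[O:10]>>C[C:6]1=[C:2](c2ccco2)[C:7](=[O:4])[O:10][C@:5](C)(C(F)(F)F)[O:3]1`. C6 carries a methyl group and the carbonyl oxygen O3, and its third bond goes to C2. C2 carries a furan ring, attached through the ring carbon next to the furan oxygen, and it sits between C6 and C7. C7 is the ketene carbon: a double bond to C2 on one side, a double bond to O4 on the other, and no substituent. In the partner, C5 carries a methyl group and a trifluoromethyl group besides its carbonyl oxygen O10. The two molecules are `C[C:6](=[O:3])[C:2](=[C:7]=[O:4])c1ccco1`, with an acetyl group and a furan ring on C2, and the ketone `CC(=O)C(F)(F)F`. What comes out is `CC1=C(c2ccco2)C(=O)O[C@](C)(C(F)(F)F)O1`.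

The step drawn here, read from left to right, is a [4+2] cycloaddition of an alpha-oxoketene with a carbonyl compound to a 1,3-dioxin-4-one.

Now the bonds, atom by atom. Two bonds form. O3-C5 is a new bond from the acetyl oxygen to the carbonyl carbon of the ketone. C7-O10 is a new bond from the ketene carbon to the oxygen of the ketone. These two bonds tie both ends of the chain O3, C6, C2, C7 to the C5, O10 unit, and a ring closes. Going round the drawn product, the ring runs O3, C6, C2, C7, O10, C5, which makes six ring atoms. No bond breaks outright in the drawing; the rest is a shift of double bonds. O3-C6 drops to a single bond. C5-O10 drops to a single bond. C2-C7 drops to a single bond. C6-C2 rises to a double bond, now inside the ring. O4 stays on C7 as a carbonyl oxygen outside the ring.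

Substituents in the product, for later: the methyl group stays on C6, the furan ring stays on C2, and C5 now holds its methyl group, its trifluoromethyl group and the two ring oxygens O3 and O10. That makes C5 a stereocentre in the product as drawn.

Energies are electronic, at B3LYP-D3(BJ)/def2-SVP in the gas phase, counted from the complex of the two partners; how far a bond has come means the share made of its change in Wiberg bond order between the path's two ends. 9.3 kcal/mol up to the saddle point, -24.6 kcal/mol from end to end of the path. At the saddle point O3-C5 measures 2.09 Å (bond order 0.21) and C7-O10 measures 2.08 Å (bond order 0.21). On the mean the two forming bonds have come 21% of their way at the saddle point; the 91 steps of its class computed alike show a median of 24%, eight of ten between 21% and 31%: this step lies at the lower edge of that span, within a point of its end. These steps split at their median reaction energy, -23.1 kcal/mol: the more downhill half has its saddle points at a median of 23%, the other half at 27%: in this class the bonds have come less far at the saddle points of the more downhill steps; this step is of the more downhill half. Over 116 classes computed alike the classes' saddle points lie at a median of 27% in the most downhill third of the classes, by their median reaction energies (-107.7 kcal/mol to -31.9 kcal/mol), of 40% in the middle third and of 51% in the third at the uphill end (-6.0 kcal/mol to +37.8 kcal/mol); this step's class, at -23.1 kcal/mol, stands in the middle third; for related steps textbooks know this direction, the more downhill the earlier the saddle point, as the Hammond postulate. Within 7 points of the median of this step's class: there lie eight of ten or more of its steps, and so much a next step of the class has to allow for; less far the more downhill that next step is.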